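`CC(=O)/[CH:8]=[CH:3]/[CH:2]=[CH2:4].C1COC([CH:6]=[O:5])O1`

Six atoms make up the ring at the saddle point of this step, C8, C3, C2, C4, C6 and O5, in `CC(=O)/[CH:8]=[CH:3]/[CH:2]=[CH2:4].C1COC([CH:6]=[O:5])O1>>CC(=O)[C@@H:8]1[CH:3]=[CH:2][CH2:4][C@H:6](C2OCCO2)[O:5]1`. As drawn, from left to right, this step is a hetero-Diels-Alder reaction of a diene with a heterodienophile. Reading the drawing: two bonds form, C4-C6 and C8-O5. C6-O5 drops to a single bond, C4-C2 and C3-C8 each drop to a single bond, and C2-C3 rises to a double bond. The saddle point is endo, with the acetyl carbonyl group s-cis to the C3-C8 double bond.

Note to self on the structures: the saddle point and the minima on both sides were optimised at B3LYP-D3(BJ)/def2-SVP. Every other level below is a single point on those geometries. What is open: how high is the barrier at each level, what is the reaction energy at each, and how far does each barrier stand from the number at the geometry's own level?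

Energies are given in electronic energy at B3LYP-D3(BJ)/def2-SVP in the gas phase and a barrier is counted from the separated molecules, unless something else is named.

The reference for these notes is a 12.5 kcal/mol barrier at B3LYP-D3(BJ)/def2-SVP in the gas phase, in electronic energy, above the separated molecules. The first single point, on the same basis set, shows a 10.6 kcal/mol barrier at PBE0-D3(BJ)/def2-SVP//B3LYP-D3(BJ)/def2-SVP in the gas phase, in electronic energy, above the separated molecules. Next comes a 15.8 kcal/mol barrier at ωB97X-D/def2-SVP//B3LYP-D3(BJ)/def2-SVP in the gas phase, in electronic energy, above the separated molecules, again on that basis set. The same functional on another basis set yields a 19.0 kcal/mol barrier at ωB97X-D/6-311+G(d,p)//B3LYP-D3(BJ)/def2-SVP in the gas phase, in electronic energy, above the separated molecules. The remaining functional enters with a 15.0 kcal/mol barrier at M06-2X/6-31G(d)//B3LYP-D3(BJ)/def2-SVP in the gas phase, in electronic energy, above the separated molecules. Its second basis set shows a 17.6 kcal/mol barrier at M06-2X/6-311+G(d,p)//B3LYP-D3(BJ)/def2-SVP in the gas phase, in electronic energy, above the separated molecules.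

Now the reaction energies, in the same order of levels. The reference entry is a -28.3 kcal/mol reaction energy at B3LYP-D3(BJ)/def2-SVP in the gas phase, in electronic energy, between the separate, relaxed molecules of the two sides. Beside it goes a -37.1 kcal/mol reaction energy at PBE0-D3(BJ)/def2-SVP//B3LYP-D3(BJ)/def2-SVP in the gas phase, in electronic energy, between the separate, relaxed molecules of the two sides. The next entry is a -34.8 kcal/mol reaction energy at ωB97X-D/def2-SVP//B3LYP-D3(BJ)/def2-SVP in the gas phase, in electronic energy, between the separate, relaxed molecules of the two sides. Then comes a -27.8 kcal/mol reaction energy at ωB97X-D/6-311+G(d,p)//B3LYP-D3(BJ)/def2-SVP in the gas phase, in electronic energy, between the separate, relaxed molecules of the two sides. The list goes on with a -34.6 kcal/mol reaction energy at M06-2X/6-31G(d)//B3LYP-D3(BJ)/def2-SVP in the gas phase, in electronic energy, between the separate, relaxed molecules of the two sides. It closes with a -30.0 kcal/mol reaction energy at M06-2X/6-311+G(d,p)//B3LYP-D3(BJ)/def2-SVP in the gas phase, in electronic energy, between the separate, relaxed molecules of the two sides.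

Back to the barrier, for the shift at each level against the reference, in that order again. To begin, in electronic energy in the gas phase, the change from B3LYP-D3(BJ)/def2-SVP to PBE0-D3(BJ)/def2-SVP//B3LYP-D3(BJ)/def2-SVP lowers the barrier, counted from the separated molecules, by 1.9 kcal/mol. Next, in electronic energy in the gas phase, the change from B3LYP-D3(BJ)/def2-SVP to ωB97X-D/def2-SVP//B3LYP-D3(BJ)/def2-SVP raises the barrier, counted from the separated molecules, by 3.3 kcal/mol. On the other basis set, in electronic energy in the gas phase, the change from B3LYP-D3(BJ)/def2-SVP to ωB97X-D/6-311+G(d,p)//B3LYP-D3(BJ)/def2-SVP raises the barrier, counted from the separated molecules, by 6.5 kcal/mol. For the remaining pair, in electronic energy in the gas phase, the change from B3LYP-D3(BJ)/def2-SVP to M06-2X/6-31G(d)//B3LYP-D3(BJ)/def2-SVP raises the barrier, counted from the separated molecules, by 2.5 kcal/mol. Finally, in electronic energy in the gas phase, the change from B3LYP-D3(BJ)/def2-SVP to M06-2X/6-311+G(d,p)//B3LYP-D3(BJ)/def2-SVP raises the barrier, counted from the separated molecules, by 5.1 kcal/mol.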